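On the board we have `[CH:3]#[N+:4][O-:1].FC(F)[C:9](C1CC1)=[O:2]>>FC(F)[C@:9]1(C2CC2)[O:1][N:4]=[CH:3][O:2]1`, and the bonds to make are C3-O2 and O1-C9. No drawn bond is lost outright, but O2-C9 drops to a single bond and C3-N4 drops from a triple to a double bond. The step drawn here, read from left to right, is a 1,3-dipolar cycloaddition of a nitrile oxide to a carbonyl group. Partner A is `[CH:3]#[N+:4][O-:1]`, which bears O1, C3 and N4, and partner B is `[O:2]=[C:9](C(F)F)C1CC1`, which bears O2 and C9. C9 carries a difluoromethyl group and a cyclopropyl group, and both stay on it in `FC(F)[C@@:9]1(C2CC2)[O:2][CH:3]=[N:4][O:1]1`, a five-membered ring running through C9, O1, N4, C3 and O2.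

So three questions stand open for us. How evenly do the two new bonds grow? Which partner gives electrons to the other? And what does it cost to bend each partner into shape?

Let us go to the transition state, where the optimised structure has 1.94 Å for C3-O2 and 2.16 Å for O1-C9 at the transition state. As we now talk about how far each bond has come, we note that the bond orders are of Wiberg's kind, in the IAO basis and the charges are IAO charges, at B3LYP-D3(BJ)/def2-SVP. C3-O2 has made 32% of its change in bond order at the transition state, and O1-C9 has made 29% of its change in bond order. Comparing the two, at the transition state, C3-O2 and O1-C9 are about equally far along. Where does that put the saddle point between the two ends of the path? The transition state is early, and the path has a single stage.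

Now the electrons. In the calculation, partner A has given up 0.05 e of charge at the transition state, and partner B has taken up 0.05 e of charge at the transition state.

We turn to energies and fix our convention: unless something else is named, barriers are counted from the complex of the two partners and given in free energy (harmonic, 1 M), in the gas phase, at ωB97X-D/def2-SVP//B3LYP-D3(BJ)/def2-SVP. The climb comes out as a barrier of 24.0 kcal/mol at ωB97X-D/def2-SVP//B3LYP-D3(BJ)/def2-SVP in the gas phase, in free energy (harmonic, 1 M), above the complex of the two partners. Which pair of frontier orbitals sits closer in energy? The gap from the HOMO of partner A to the LUMO of partner B at B3LYP-D3(BJ)/def2-SVP, 6.1 eV, is smaller than the gap from the HOMO of partner B to the LUMO of partner A at B3LYP-D3(BJ)/def2-SVP, 7.7 eV. And the cost of bending each partner? The electronic distortion energy of partner A at B3LYP-D3(BJ)/def2-SVP in the gas phase, 25.6 kcal/mol, is larger than that of partner B, 5.8 kcal/mol. The 25.6 kcal/mol of electronic energy to distort partner A, the 5.8 kcal/mol of electronic energy to distort partner B and the electronic interaction energy of -18.8 kcal/mol between them add up to the barrier of 12.6 kcal/mol in electronic energy above the separated molecules at B3LYP-D3(BJ)/def2-SVP in the gas phase. Where does the step end? The path closes with a reaction energy of -23.0 kcal/mol at ωB97X-D/def2-SVP//B3LYP-D3(BJ)/def2-SVP in the gas phase, in free energy (harmonic, 1 M), between the minima at the two ends of the path.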